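`C[C:4]#[N+:2][CH-:9][C:7](F)=[CH2:8]>>C[C:4]1=[N:2][CH:9]=[C:7](F)[CH2:8]1`

`CC(C)(C)[C:7](=[CH2:8])[CH-:9][N+:2]#[C:4]C>>CC(C)(C)[C:7]1=[CH:9][N:2]=[C:4](C)[CH2:8]1`

As drawn, from left to right, either reaction is a 1,5-electrocyclisation of a C-vinyl nitrile ylide.

The fluoro member and the tert-butyl member share one reacting chain: C4, N2, C9, C7 and C8. In each reactant, C4 carries a methyl group and is triply bonded to N2, which bears the formal positive charge. N2 is singly bonded to C9, which carries one hydrogen and the formal negative charge. C9 is singly bonded to C7, and C7 is doubly bonded to C8, a methylene end.

The same bond changes apply to both reactions. C4-C8 forms and closes the ring, and no bond breaks. C7-C8 drops to a single bond, C9-C7 rises to a double bond, and C4-N2, drawn triple in the reactant, is drawn double in the product.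

The one group that differs stands on C7: a fluorine atom in the fluoro member and a tert-butyl group in the tert-butyl member. C7 is not an end of the new bond; it stands next to C8, which is.

Each product is an uncharged five-membered ring with one nitrogen atom, bearing a methyl group, a ring methylene and its member's group.

One set of geometries, from the gas phase, serves both media; which barrier is the lower is said only for gaps over 1.0 kcal/mol; the numbers compared are electronic energies at B3LYP-D3(BJ)/def2-SVP; both members' barriers are counted from the reactant at its lowest located minimum.

In the gas phase the calculation gives 15.2 kcal/mol for the fluoro member and 12.6 kcal/mol for the tert-butyl member; the gap is 2.6 kcal/mol, and the lower barrier is the tert-butyl member's.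

In a conductor-like polarizable continuum model of acetonitrile the barrier is 14.9 kcal/mol for the fluoro member and 12.2 kcal/mol for the tert-butyl member: the tert-butyl member has the lower barrier, by 2.7 kcal/mol.

Set against the gas phase, the conductor-like model of acetonitrile moves the fluoro member's barrier by -0.3 kcal/mol and the tert-butyl member's by -0.4 kcal/mol; the gap between the two, counted as the tert-butyl member's barrier less the fluoro member's, changes from -2.6 kcal/mol to -2.7 kcal/mol, by 0.1 kcal/mol.

Over 112 counted pairs, made of 98 reactions of this class, barriers move by 0.3 kcal/mol in the median, gaps by 0.3 kcal/mol, each taken without its sign; in eight of ten pairs the gap moves by 0.5 kcal/mol at most; of the 57 pairs whose gap is called in the gas phase, the order in the conductor-like model of acetonitrile is the same in 48, the reverse in none and too close to call in 9; the count takes in this pair too.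

With a further pair of the class in view, take the gap in the gas phase as the estimate of the gap in the conductor-like model of acetonitrile, usually to within 0.5 kcal/mol; the barriers themselves move no further in this class: 0.3 kcal/mol in the median against 0.3 kcal/mol; none of these numbers says how accurate the continuum model is.

The gap of this pair moves by 0.1 kcal/mol, which lies within the 0.5 kcal/mol that covers eight cases of ten; the tert-butyl member has the lower barrier in the gas phase and in the conductor-like model of acetonitrile alike: the order holds.

How often such an estimate holds was counted on some computed cases of the class; for further cases it may hold less often.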